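Take the step as drawn and start with what sits on the reacting atoms: `CC(=O)c1ccc([C:6]2=[C:1](C#N)[C@H:3]3O[C@@H:9]2[CH:2]=[CH:4]3)cc1>>CC(=O)c1ccc([C:6]#[C:1]C#N)cc1.o1[cH:3][cH:4][cH:2][cH:9]1`. C1 carries the cyano group. C6 carries a benzene ring, and that ring has an acetyl group para to C6. C3 and C9 are the two bridgeheads, each with one hydrogen, and an oxygen atom bridges them. C3 is bonded to C1 and C4, while C9 is bonded to C6 and C2.

What has to happen to reach the right-hand side? Two bonds break: C3-C1 and C9-C6. That releases the alkyne and leaves a five-membered ring of the oxygen, C3, C4, C2 and C9. In the product as drawn, C6-C1 is a triple bond. On the ring side, C4-C2 drops to a single bond, and C3-C4 and C2-C9 each rise to a double bond.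

As drawn, from left to right, this step is a retro-Diels-Alder loss of an alkyne from a 7-oxanorbornadiene to a furan.

How high is the saddle point on this path, and what separates the two sides? The saddle point and the minima on both sides were optimised at B3LYP-D3(BJ)/def2-SVP in the gas phase, and every other level you meet here is a single point on those geometries. Unless something else is named, an energy here is an electronic energy at B3LYP-D3(BJ)/def2-SVP in the gas phase, and a barrier is counted from the reactant at its lowest located minimum. For the step itself, the calculation gives a barrier of 32.8 kcal/mol in electronic energy above the reactant at its lowest located minimum at B3LYP-D3(BJ)/def2-SVP in the gas phase. Between the two sides stands a 14.0 kcal/mol reaction energy in electronic energy between the separate, relaxed molecules of the two sides at B3LYP-D3(BJ)/def2-SVP in the gas phase.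

How much do these numbers depend on the level? Keep the basis set, change the functional, and you arrive at PBE0-D3(BJ)/def2-SVP. This single point gives a barrier of 38.4 kcal/mol in electronic energy above the reactant at its lowest located minimum at PBE0-D3(BJ)/def2-SVP//B3LYP-D3(BJ)/def2-SVP in the gas phase. For the two sides you get a 23.1 kcal/mol reaction energy in electronic energy between the separate, relaxed molecules of the two sides at PBE0-D3(BJ)/def2-SVP//B3LYP-D3(BJ)/def2-SVP in the gas phase. In electronic energy in the gas phase, the change from B3LYP-D3(BJ)/def2-SVP to PBE0-D3(BJ)/def2-SVP//B3LYP-D3(BJ)/def2-SVP raises the barrier, counted from the reactant at its lowest located minimum, by 5.5 kcal/mol.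

Now keep that functional and change the basis set, which brings you to PBE0-D3(BJ)/def2-TZVP. What comes out? You find a barrier of 37.5 kcal/mol in electronic energy above the reactant at its lowest located minimum at PBE0-D3(BJ)/def2-TZVP//B3LYP-D3(BJ)/def2-SVP in the gas phase. The two sides stand at a 20.5 kcal/mol reaction energy in electronic energy between the separate, relaxed molecules of the two sides at PBE0-D3(BJ)/def2-TZVP//B3LYP-D3(BJ)/def2-SVP in the gas phase. In electronic energy in the gas phase, the change from B3LYP-D3(BJ)/def2-SVP to PBE0-D3(BJ)/def2-TZVP//B3LYP-D3(BJ)/def2-SVP raises the barrier, counted from the reactant at its lowest located minimum, by 4.7 kcal/mol.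

Last, change both the functional and the basis set. What does that give? Here you read a barrier of 39.8 kcal/mol in electronic energy above the reactant at its lowest located minimum at ωB97X-D/6-311+G(d,p)//B3LYP-D3(BJ)/def2-SVP in the gas phase. For the two sides there is a 17.6 kcal/mol reaction energy in electronic energy between the separate, relaxed molecules of the two sides at ωB97X-D/6-311+G(d,p)//B3LYP-D3(BJ)/def2-SVP in the gas phase. In electronic energy in the gas phase, the change from B3LYP-D3(BJ)/def2-SVP to ωB97X-D/6-311+G(d,p)//B3LYP-D3(BJ)/def2-SVP raises the barrier, counted from the reactant at its lowest located minimum, by 7.0 kcal/mol.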